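`CC[N:1]=[N+:2]=[N-:3].COC(=O)CC[C:8]#[CH:4]>>CC[n:1]1[n:2][n:3][cH:4][c:8]1CCC(=O)OC`

`CC[N:1]=[N+:2]=[N-:3].C1COC(C[C:8]#[CH:4])O1>>CC[n:1]1[n:2][n:3][cH:4][c:8]1CC1OCCO1`

Each of the two reactions drawn here, read from left to right, is a 1,3-dipolar cycloaddition of an azide to an alkyne.

The single change between the two structures lies at the far end of the side chain of the alkyne. In the (methoxycarbonyl)methyl member, the alkyne `[CH:4]#[C:8]CCC(=O)OC` ends in a methylene bearing a methyl ester. In the 1,3-dioxolan-2-yl member, the alkyne `[CH:4]#[C:8]CC1OCCO1` ends in a five-membered ring of three carbons and two oxygens, attached through the carbon between the two oxygens. Either group is bonded to a methylene carbon, and that methylene is bonded to C8. The changed group therefore stands neither on an atom that gains a bond nor next to one: a single methylene lies between it and C8.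

The other partner in both members is ethyl azide, `CC[N:1]=[N+:2]=[N-:3]`, a chain of three nitrogens with the ethyl group on N1, N2 in the centre and N3 at the end. The alkyne is terminal: C4 carries hydrogen and C8 carries the side chain. Two bonds form, N1-C8 and N3-C4, and no bond is drawn as breaking: N1-N2, N2-N3 and C8-C4 all remain as bonds of the new ring. The products, `CC[n:1]1[n:2][n:3][cH:4][c:8]1CCC(=O)OC` and `CC[n:1]1[n:2][n:3][cH:4][c:8]1CC1OCCO1`, are triazoles, rings of five atoms with ethyl on N1, hydrogen on C4 and the intact side chain on C8.

Every barrier below is an electronic energy in the gas phase; each structure is the one optimised at B3LYP-D3(BJ)/def2-SVP, whatever the level of its energy; two barriers that lie 1.0 kcal/mol or less apart count as too close to call; the zero of both barriers is the separated molecules.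

At B3LYP-D3(BJ)/def2-SVP the calculation gives 12.6 kcal/mol for the (methoxycarbonyl)methyl member and 11.5 kcal/mol for the 1,3-dioxolan-2-yl member: the 1,3-dioxolan-2-yl member has the lower barrier, by 1.1 kcal/mol.

The barriers at B3LYP-D3(BJ)/def2-TZVP are 17.3 kcal/mol for the (methoxycarbonyl)methyl member and 16.7 kcal/mol for the 1,3-dioxolan-2-yl member; the gap, 0.6 kcal/mol, is too close to call.

Going from B3LYP-D3(BJ)/def2-SVP to B3LYP-D3(BJ)/def2-TZVP, the barrier of the (methoxycarbonyl)methyl member moves by +4.7 kcal/mol, that of the 1,3-dioxolan-2-yl member by +5.2 kcal/mol; with its sign, as the 1,3-dioxolan-2-yl member's barrier less the (methoxycarbonyl)methyl member's, the gap reads -1.1 kcal/mol and then -0.6 kcal/mol: a move of 0.5 kcal/mol.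

Over 510 counted pairs, made of 385 reactions of this class, a gap moves by 0.3 kcal/mol in the median where a barrier moves by 3.9 kcal/mol (sizes alone), and by 0.7 kcal/mol or less in eight pairs of ten; of the 267 pairs whose gap is called at B3LYP-D3(BJ)/def2-SVP, the order at B3LYP-D3(BJ)/def2-TZVP is the same in 217, the reverse in 1 and too close to call in 49; this pair is among those counted.

Turning to a further pair of the class, the gap at B3LYP-D3(BJ)/def2-SVP stands for the gap at B3LYP-D3(BJ)/def2-TZVP, give or take 0.7 kcal/mol in eight cases of ten; a single barrier is another matter: its median move, 3.9 kcal/mol, is at least twice the gap's, 0.3 kcal/mol; none of these numbers says how accurate either level is.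

The gap of this pair moves by 0.5 kcal/mol, which lies within the 0.7 kcal/mol that covers eight cases of ten; the order of the two is called at B3LYP-D3(BJ)/def2-SVP and too close to call at B3LYP-D3(BJ)/def2-TZVP.

How often such an estimate holds was counted on some computed cases of the class; for further cases it may hold less often.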